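Start with what sits on the reacting atoms in `C[SiH:4](C)[CH2:3]/[CH:9]=[CH:5]/c1cccnc1>>C[SiH:4](C)[C@H:5](c1cccnc1)[CH:9]=[CH2:3]`. On the left, the silicon Si4 carries two methyl groups and one hydrogen, and its fourth bond goes to C3, a methylene carbon. C3 is joined to C9, and C9 is joined by a double bond, drawn trans, to C5. C9 and C5 each hold one hydrogen, and C5 also holds a pyridine ring. That ring has six members, one of them nitrogen, and one ring carbon stands between the nitrogen and the ring carbon joined to C5. So the dimethylsilyl group sits at one end of a three-carbon chain and the pyridine ring at the other. As drawn, from left to right, this step is a 1,3-silyl shift of an allylsilane.

Reading across to the right-hand structure, the same atoms are all there, joined differently. The bond Si4-C5 forms, and Si4-C3 breaks. Along the chain, C3-C9 rises to a double bond and C9-C5 drops to a single bond, so the double bond changes places in the same step. C9 stands in the middle on both sides and keeps its hydrogen and both of its carbon neighbours. Around silicon, the two methyl groups and the hydrogen stay where they are, and the fourth bond now goes to C5 where it went to C3 on the left. C3 ends as a terminal methylene carbon with its two hydrogens, and with C9 it makes a vinyl group on C5. The pyridine ring and the hydrogen stay on C5, which now bears four different groups: the dimethylsilyl group, the pyridine ring, the vinyl group and the hydrogen. In the reactant C5 was a doubly bonded carbon; in the product it is a stereocentre, drawn with one definite hand. Nothing else is drawn on either side: one molecule goes in, and an isomer of it comes out.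

Energies are electronic, at B3LYP-D3(BJ)/def2-SVP in the gas phase, counted from the minimum at the reactant end of the path; how far a bond has come means the share made of its change in Wiberg bond order between the path's two ends. This step's barrier is 47.7 kcal/mol and its reaction energy +5.4 kcal/mol. At the saddle point Si4-C5 measures 2.40 Å (bond order 0.22) and Si4-C3 measures 2.46 Å (bond order 0.18). On the mean the two forming and breaking bonds have come 54% of their way at the saddle point; the 45 steps of its class computed alike show a median of 52%, eight of ten between 50% and 54%: this step lies at the upper edge of that span, within a point of its end. Up to a reaction energy of +4.2 kcal/mol, their median, these steps make up the less uphill half, with saddle points at a median of 51%; the other half at 53%: in this class the bonds have come less far at the saddle points of the less uphill steps; this step is of the more uphill half. Its class beside two others computed alike, in the order of their median reaction energies; each gives that median and the median of how far the bonds have come at the saddle points: a 1,3-dipolar cycloaddition of a sulfine (a thiocarbonyl oxide) to an alkene, 449 steps: -32.0 kcal/mol, 37%; a transfer of two hydrogens from formic acid to a carbonyl group, drawn as one step, 124 steps: -17.4 kcal/mol, 42%; this step's class, 45 steps: +4.2 kcal/mol, 52%. Of every 100 steps of this step's class 0 have the bond in Si4-C5's place further along at the saddle point, 100 the one in Si4-C3's place, and in 0 the two are level or no call can be made; in this step Si4-C3 is the further along. Within 2 points of the median of this step's class: there lie eight of ten or more of its steps, and so much a next step of the class has to allow for; less far the less uphill that next step is. At the more reliable ωB97M-V/def2-TZVP the median reaction energy for the 1,3-dipolar cycloaddition of a sulfine to an alkene would be about -28 kcal/mol in place of -32.0 kcal/mol.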